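`C=[C:2]([N:5]=[CH2:7])[N:3](N)N`

I start with the bonds. N3-C7 forms. That is the one new bond as drawn. C2-N5 rises to a double bond. C7-N5 drops to a single bond, and so does the bond between C2 and its outer methylene carbon. Nothing is cut outright.

I check this against the structures. The reactant is `C=[C:2]([N:5]=[CH2:7])[N:3](N)N`. C2 carries a terminal methylene group, the nitrogen N5 and the nitrogen N3. N3 bears two amino groups. N5 is doubly bonded to the methylene carbon C7. So the chain runs N3, C2, N5, C7, and its two ends have to meet.

The product is `[CH2-][C:2]1=[N:5][CH2:7][N+:3]1(N)N`. N3 now carries a formal positive charge. The outer methylene carbon on C2 has a formal negative charge. The reactant has no formal charges, so the step separates charge as drawn.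

At the saddle point the reacting atoms N3, C2, N5 and C7 form a ring of four atoms. I commit to that picture and move on.

The saddle point and the minima on both sides were optimised at B3LYP-D3(BJ)/def2-SVP. Every other level is a single point on those geometries.

Now the questions. How high is the barrier at the level of the optimisation? What do the other levels give for it? How much does the number move from one level to the next? What does the dispersion term do to it?

I need a convention for what comes next: energies are given in electronic energy at B3LYP-D3(BJ)/def2-SVP in the gas phase, unless something else is named, and a barrier is counted from the minimum at the reactant end of the path.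

Barriers come before anything else. The calculation gives them all in one line: the barrier in electronic energy above the minimum at the reactant end of the path in the gas phase, always with the saddle point and the minima on both sides as optimised at B3LYP-D3(BJ)/def2-SVP, comes to 47.7 kcal/mol at B3LYP-D3(BJ)/def2-SVP, 48.0 kcal/mol at B3LYP/def2-SVP, 47.9 kcal/mol at M06-2X/def2-TZVP and 46.6 kcal/mol at ωB97M-V/def2-TZVP.

Next I take the reaction energies, in the same order of levels. At the level of the optimisation the calculation gives a 41.8 kcal/mol reaction energy in electronic energy between the minima at the two ends of the path at B3LYP-D3(BJ)/def2-SVP in the gas phase. With the dispersion term left out it gives a 42.4 kcal/mol reaction energy in electronic energy between the minima at the two ends of the path at B3LYP/def2-SVP//B3LYP-D3(BJ)/def2-SVP in the gas phase. Then comes a 38.1 kcal/mol reaction energy in electronic energy between the minima at the two ends of the path at M06-2X/def2-TZVP//B3LYP-D3(BJ)/def2-SVP in the gas phase. The fourth value is a 37.2 kcal/mol reaction energy in electronic energy between the minima at the two ends of the path at ωB97M-V/def2-TZVP//B3LYP-D3(BJ)/def2-SVP in the gas phase.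

Now the shifts of the barrier. As for the dispersion term, at B3LYP-D3(BJ)/def2-SVP, in electronic energy, the D3(BJ) dispersion term moves the barrier, counted from the minimum at the reactant end of the path, by 0.3 kcal/mol, which counts as about the same. I go on to the next level: going from B3LYP-D3(BJ)/def2-SVP to M06-2X/def2-TZVP//B3LYP-D3(BJ)/def2-SVP, in electronic energy in the gas phase, moves the barrier, counted from the minimum at the reactant end of the path, by 0.2 kcal/mol, which counts as about the same. One level is left, and going from B3LYP-D3(BJ)/def2-SVP to ωB97M-V/def2-TZVP//B3LYP-D3(BJ)/def2-SVP, in electronic energy in the gas phase, lowers the barrier, counted from the minimum at the reactant end of the path, by 1.2 kcal/mol.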